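The bonds to be made and broken can be read from the drawing: `O=c1o[cH:1][c:5](C(F)(F)F)[cH:8][cH:3]1.CO[C:9]#[C:7]C>>CO[C:9]1=[C:7](C)[C@@H:1]2OC(=O)[C@H:3]1[CH:8]=[C:5]2C(F)(F)F`. The step drawn here, read from left to right, is a Diels-Alder reaction of a 2-pyrone with an alkyne. Two bonds form, C3-C9 and C1-C7, and the drawing shows none that breaks. The diene partner is `O=c1[cH:3][cH:8][c:5](C(F)(F)F)[cH:1]o1`, a six-membered ring of five carbons and one oxygen. Its ring oxygen is bonded to C1 and to the carbonyl carbon, and the carbonyl carbon is bonded to C3, so C1 and C3 are the two ends of the diene, each carrying one hydrogen. C5, next to C1, bears the trifluoromethyl group, and C8, between C5 and C3, bears one hydrogen. The alkyne is `C[C:7]#[C:9]OC`, with a methoxy group on C9 and a methyl group on C7. The drawn connection joins the methoxy-bearing carbon to the ring carbon beside the carbonyl carbon, and the methyl-bearing carbon to the ring carbon beside the ring oxygen. In the product, `CO[C:9]1=[C:7](C)[C@@H:1]2OC(=O)[C@H:3]1[CH:8]=[C:5]2C(F)(F)F`, C1 and C3 are bridgeheads joined by three two-atom bridges: C7 and C9, C5 and C8, and the ring oxygen with the carbonyl carbon. C9-C7 drops to a double bond. C3-C8 drops to a single bond, and C5-C1 drops to a single bond. C8-C5 rises to a double bond. No structure was relaxed in a solvent model: each such model acts on the gas-phase geometries as they are; each barrier stands above the separated molecules; barriers are told in electronic energy, at B3LYP-D3(BJ)/def2-SVP. This step has a barrier of 15.2 kcal/mol in the gas phase and one of 15.5 kcal/mol in a conductor-like polarizable continuum model of toluene, a shift of +0.3 kcal/mol with the change of medium. Across the 389 steps counted in this class, the shift of the barrier has +0.7 kcal/mol as its median and +0.3 kcal/mol to +1.2 kcal/mol as the span of eight in ten; this step, itself counted, lies at the lower edge of that span. As for a further step of this class, to get the barrier in the conductor-like model of toluene, add 0.7 kcal/mol to the one in the gas phase; the margin on that is 0.5 kcal/mol, the farthest that the span runs from its median; the margin speaks of the shift alone and leaves open whether the continuum model is right; more than half of the median shift is margin here (0.5 kcal/mol of 0.7 kcal/mol): the direction carries to a further step, the size much less so. Carried out on this step, the rule gives 15.2 kcal/mol plus 0.7 kcal/mol, that is 15.9 kcal/mol; computed in the conductor-like model of toluene, the barrier is 15.5 kcal/mol; the two lie 0.4 kcal/mol apart, inside the margin; with nothing added the gap would be 0.3 kcal/mol: on this step the rule does worse than leaving the barrier as it is.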